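What has to be made and broken in `C[N-:2][N+:1]#[C:9]C(F)(F)F.C1C[C:5](=[O:8])CCO1>>C[N:2]1[N:1]=[C:9](C(F)(F)F)[O:8][C:5]12CCOCC2`? Two bonds form, C9-O8 and N2-C5, and no bond is drawn as breaking outright. O8-C5 drops to a single bond, and C9-N1 goes from triple to double as drawn. N2 carries the methyl group and a formal negative charge, N1 carries a formal positive charge, and C9 bears the trifluoromethyl group. C5 is the carbonyl carbon of a six-membered ring that holds a second oxygen. The new ring in the product has five atoms: N2, N1, C9, O8 and C5. As drawn, from left to right, this step is a 1,3-dipolar cycloaddition of a nitrile imine to a carbonyl group.

Before anyone quotes a barrier for this step, some things have to be known. From where is it counted? How far does it move with the level of theory? What happens with a continuum medium around the molecules?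

The terms come before any figure: what follows is electronic energy at ωB97M-V/def2-TZVP on geometries from B3LYP-D3(BJ)/def2-SVP in the gas phase wherever nothing else is named, with each barrier counted from the separated molecules. On that footing the saddle point stands at a barrier in electronic energy above the separated molecules at ωB97M-V/def2-TZVP//B3LYP-D3(BJ)/def2-SVP in the gas phase that comes to 9.4 kcal/mol.

From where else can the count start? The same saddle point also has a barrier in electronic energy above the complex of the two partners at ωB97M-V/def2-TZVP//B3LYP-D3(BJ)/def2-SVP in the gas phase that comes to 14.1 kcal/mol.

How far apart do the two zeros lie on the geometry's own level? Counted from the complex of the two partners the barrier in electronic energy at B3LYP-D3(BJ)/def2-SVP in the gas phase is 7.5 kcal/mol higher than counted from the separated molecules. Keep basis-set superposition in mind: with a double-zeta basis, partners that sit close use each other's basis functions, so the complex and the saddle point both come out a few kcal/mol too low relative to the separated molecules.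

The sceptic's next question concerns the method. What happens when the geometries stay put and only the energy evaluation changes? With the saddle point and the minima on both sides kept as optimised at B3LYP-D3(BJ)/def2-SVP, the barrier in electronic energy above the separated molecules in the gas phase comes to 5.1 kcal/mol at B3LYP-D3(BJ)/def2-SVP, 10.2 kcal/mol at B3LYP-D3(BJ)/def2-TZVP, 10.5 kcal/mol at M06-2X/6-311+G(d,p), 12.7 kcal/mol at ωB97X-D/def2-TZVP and 9.4 kcal/mol at ωB97M-V/def2-TZVP.

Each shift needs its reference, and that reference is the level of the geometries. In electronic energy in the gas phase, the change from B3LYP-D3(BJ)/def2-SVP to B3LYP-D3(BJ)/def2-TZVP//B3LYP-D3(BJ)/def2-SVP raises the barrier, counted from the separated molecules, by 5.1 kcal/mol. Likewise, in electronic energy in the gas phase, the change from B3LYP-D3(BJ)/def2-SVP to M06-2X/6-311+G(d,p)//B3LYP-D3(BJ)/def2-SVP raises the barrier, counted from the separated molecules, by 5.4 kcal/mol. The third comparison runs the same way: in electronic energy in the gas phase, the change from B3LYP-D3(BJ)/def2-SVP to ωB97X-D/def2-TZVP//B3LYP-D3(BJ)/def2-SVP raises the barrier, counted from the separated molecules, by 7.6 kcal/mol.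

One question is still open. Going from the gas phase to a conductor-like polarizable continuum model of acetonitrile at B3LYP-D3(BJ)/def2-SVP, in electronic energy, raises the barrier, counted from the separated molecules, by 3.6 kcal/mol, and going from the gas phase to the SMD (solvation model based on density) continuum model of acetonitrile at B3LYP-D3(BJ)/def2-SVP, in electronic energy, raises the barrier, counted from the separated molecules, by 3.6 kcal/mol. For the other solvent, going from the gas phase to a conductor-like polarizable continuum model of toluene at B3LYP-D3(BJ)/def2-SVP, in electronic energy, raises the barrier, counted from the separated molecules, by 2.1 kcal/mol, and going from the gas phase to the SMD (solvation model based on density) continuum model of toluene at B3LYP-D3(BJ)/def2-SVP, in electronic energy, raises the barrier, counted from the separated molecules, by 2.1 kcal/mol.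

Where does the step lead, once the five-membered ring has closed? The path has a reaction energy of -45.6 kcal/mol in electronic energy between the minima at the two ends of the path at B3LYP-D3(BJ)/def2-SVP in the gas phase. It also has a reaction energy of -53.7 kcal/mol in electronic energy between the minima at the two ends of the path at ωB97M-V/def2-TZVP//B3LYP-D3(BJ)/def2-SVP in the gas phase.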